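The forecaster's opening thought on seeing `FC(F)[C:3]1=[C:2](Cl)[CH2:1][C:4](=[O:8])[CH2:9]1>>[O+:8]#[C-:4].FC(F)[C:3]([C:2](Cl)=[CH2:1])=[CH2:9]` went to the carbonyl carbon C4, joined by two single bonds to the ring methylenes C1 and C9. As drawn, from left to right, this step is a cheletropic loss of carbon monoxide from a cyclic ketone to a diene. The ring of `[O:8]=[C:4]1[CH2:1][C:2](Cl)=[C:3](C(F)F)[CH2:9]1` has five atoms. C2 carries the chlorine and C3 the difluoromethyl group, and these two carbons share the ring double bond. C1 stands next to C2, C9 stands next to C3, and C4 holds O8 as its carbonyl oxygen. C1-C4 and C9-C4 break, and C4 leaves with O8 as `[C-:4]#[O+:8]`. C4-O8 is drawn double in the ketone and triple in the departing molecule. C1-C2 and C3-C9 each rise to a double bond, while C2-C3 drops to a single bond. The chain of C1, C2, C3 and C9 then stands as the diene `C=C(Cl)C(=C)C(F)F`.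

The forecaster reasoned that the step would gain only a conjugated diene and a very stable small molecule, so the barrier should be high. Chlorine on C2 was thought to support developing radical or positive character at C1 somewhat better than the electron-withdrawing difluoromethyl group could at C9, a premise that is probably mistaken, since chlorine sits on the middle carbon of the allyl unit that starts at C1 and its π donation would support such character at C9 instead. The forecaster concluded that C1-C4 should be the longer of the two breaking bonds at the saddle point. It reasoned that both bonds would have to break nearly in step for the process to remain concerted, so the gap between their lengths should be small. The forecaster reasoned that forming a free diatomic from a ring would be strongly endothermic, and it concluded that the transition state would be late, with considerable bond stretching and a developing carbon-oxygen triple bond.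

The calculation can now be taken point by point, with the energies coming first. Unless something else is named, an energy here is an electronic energy at ωB97M-V/def2-TZVP on geometries from B3LYP-D3(BJ)/def2-SVP in the gas phase, and a barrier is counted from the minimum at the reactant end of the path. The energy balance of the step is a reaction energy in electronic energy between the minima at the two ends of the path at ωB97M-V/def2-TZVP//B3LYP-D3(BJ)/def2-SVP in the gas phase that comes to 25.8 kcal/mol. How high does the saddle point stand on the way there? The calculation gives a 57.4 kcal/mol barrier in electronic energy above the minimum at the reactant end of the path at ωB97M-V/def2-TZVP//B3LYP-D3(BJ)/def2-SVP in the gas phase. The blind forecast of 55.0 kcal/mol for the barrier in electronic energy above the minimum at the reactant end of the path at ωB97M-V/def2-TZVP//B3LYP-D3(BJ)/def2-SVP in the gas phase was 2.4 kcal/mol too low.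

The geometry of the two breaking bonds is the next question. On the C1 side of the carbonyl carbon, the optimised structures have a C1-C4 distance of 1.54 Å at the reactant end of the path and a C1-C4 distance of 2.18 Å at the transition state. The forecast of 2.15 Å for C1-C4 was 0.03 Å too short, which counts as a hit. On the C9 side, the corresponding values are a C9-C4 distance of 1.53 Å at the reactant end of the path and a C9-C4 distance of 2.09 Å at the transition state. The forecast of 2.05 Å for C9-C4 was 0.04 Å too short, which counts as a hit. C1-C4 at the transition state, 2.18 Å, is longer than C9-C4, 2.09 Å.

Lengths alone leave the electronic reorganisation open, and the bond orders address it. Bond orders are Wiberg bond orders in the IAO basis and charges are IAO charges, at B3LYP-D3(BJ)/def2-SVP. The two breaking bonds show a C1-C4 bond order of 0.37 at the transition state and a C9-C4 bond order of 0.43. Within the carbon chain, the computed values are a C1-C2 bond order of 1.43, a C3-C9 bond order of 1.39 and a C2-C3 bond order of 1.35. The departing carbonyl group has a C4-O8 bond order of 2.29. The carbonyl carbon itself carries 0.40 e on C4 at the reactant end of the path and 0.22 e on C4 at the transition state.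

How far have the two breaking bonds travelled at the saddle point? C1-C4 has made 61% of its change in bond order, and C9-C4 has made 56% of its change in bond order. The two breaking bonds have made 58% of their change in bond order on average. The calculation assigns the step a synchronicity of 0.96 at the transition state. At the transition state, C1-C4 and C9-C4 are about equally far along. The path runs in one stage. The blind forecast that the transition state would be late does not hold: the saddle point is central.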